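The bonds that have to be made in `CC(=O)[N-:3]/[N+:4](C)=[N:9]/C.FC(F)[C:2]#[CH:1]>>CC(=O)[N:3]1[N:4](C)[N:9](C)[C:2](C(F)F)=[CH:1]1` are N9-C2 and N3-C1, and none is drawn as breaking. The step drawn here, read from left to right, is a 1,3-dipolar cycloaddition of an azimine to an alkyne. The azimine is an open chain of three nitrogen atoms. N3, at one end, carries the formal negative charge and an acetyl group, attached through its carbonyl carbon. N4, the middle atom, carries the formal positive charge and a methyl group; it is joined to N3 by a single bond and to N9 by a double bond. N9, at the other end, carries a methyl group. The alkyne has a triple bond between C1, which bears a hydrogen, and C2, which bears a difluoromethyl group. N9 thus bonds to the carbon with the difluoromethyl group, and N3 to the carbon with the hydrogen. N9-N4 drops to a single bond, and C2-C1 drops to a double bond. The product carries no formal charges, and its ring of five atoms holds N3, N4, N9, C2 and C1. A barrier is counted from the separated molecules; the structures are the gas-phase ones throughout, and a solvent model is laid on them in single-point calculations; the barriers told here are electronic energies, all at B3LYP-D3(BJ)/def2-SVP. For this step a barrier of 6.0 kcal/mol in a conductor-like polarizable continuum model of acetonitrile stands beside one of 4.9 kcal/mol in the SMD (solvation model based on density) continuum model of acetonitrile: the change of model shifts the barrier by -1.1 kcal/mol. With 418 steps of this class counted, the median shift of the barrier is -1.0 kcal/mol; eight of ten lie between -1.5 kcal/mol and -0.5 kcal/mol; this step is one of the counted; it lies within that span. As for a further step of this class, the barrier in the SMD model of acetonitrile is estimated as the one in the conductor-like model of acetonitrile less 1.0 kcal/mol, in most cases within 0.5 kcal/mol (so far does the span reach from its median); the margin is as wide as the shift scatters in the class and says nothing of a model's accuracy. Worked through for this step, 6.0 kcal/mol less 1.0 kcal/mol equals 5.0 kcal/mol; computed in the SMD model of acetonitrile, the barrier is 4.9 kcal/mol, and that leaves 0.1 kcal/mol, inside the margin; the barrier in the conductor-like model of acetonitrile, left as it is, lies 1.1 kcal/mol from the value computed in the SMD model of acetonitrile.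

How often such an estimate holds was counted on some computed cases of the class; for further cases it may hold less often.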